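The case under discussion is `CC[N+:9](=[CH2:7])[O-:1].CC(=O)N=[C:5]=[S:2]>>CC[N:9]1[CH2:7]/[C:5](=N\C(C)=O)[S:2][O:1]1`. On the left, N9 carries an ethyl group and a formal positive charge, a double bond to the methylene carbon C7 and a single bond to O1, which holds the formal negative charge. In the other molecule, C5 stands between S2 and a nitrogen that bears an acetyl group, with a double bond to each. C7 carries two hydrogens, and C5 carries none. Of the two molecules, partner A is `[CH2:7]=[N+:9]([O-:1])CC`, which bears O1, C7 and N9, and partner B is `CC(=O)N=[C:5]=[S:2]`, which bears S2 and C5. As drawn, from left to right, this step is a 1,3-dipolar cycloaddition of a nitrone to an isothiocyanate. This way round at the carbon-sulfur double bond is one of several ways in which these two partners could add: at either double bond of the isothiocyanate group, and either way round at each; calculation alone does not settle which way such partners take in an experiment.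

Two bonds form, C7-C5 and O1-S2. The product as drawn contains a five-membered ring. C7-N9 drops to a single bond, and C5-S2 drops to a single bond. The structures leave several questions open. Do the two new bonds build at one pace, or does one of them run ahead of the other? Which partner gives electrons? How high is the barrier, what does it cost to bend each partner into shape, and where does the step end?

The optimised saddle point has C7-C5 at 1.82 Å and O1-S2 at 2.80 Å at the transition state. For comparison, the finished ring has C7-C5 at 1.55 Å at the product end of the path and O1-S2 at 1.80 Å. How far has each bond come in electronic terms? Throughout, by bond order is meant the Wiberg bond order in the IAO basis, by charge the IAO charge, at B3LYP-D3(BJ)/def2-SVP. In the calculation, C7-C5 has covered 64% of the way to its product bond order at the transition state, and O1-S2 has covered 23% of the way to its product bond order. C7-C5 is further along than O1-S2 at the transition state. The two bonds drawn double on the left stand at C7-N9 with a bond order of 1.20 at the transition state and C5-S2 with a bond order of 1.61. The step has a synchronicity of 0.53 at the transition state, and the saddle point is central.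

Turning to the flow of electrons, the frontier orbitals offer one measure: the gap from the HOMO of partner A to the LUMO of partner B at B3LYP-D3(BJ)/def2-SVP, 4.2 eV, is smaller than the gap from the HOMO of partner B to the LUMO of partner A at B3LYP-D3(BJ)/def2-SVP, 6.8 eV. The atomic charges offer another. At the oxygen end, the path joins O1 with a charge of -0.50 e at the reactant end of the path to O1 with a charge of -0.31 e at the transition state. At the sulfur end, it joins S2 with a charge of 0.11 e at the reactant end of the path to S2 with a charge of -0.03 e at the transition state.

How high, then, is the climb? The setting, unless another is named: enthalpy, ωB97M-V/def2-TZVP//B3LYP-D3(BJ)/def2-SVP, the gas phase, with a barrier measured from the separated molecules. The calculation arrives at a barrier of 16.7 kcal/mol in enthalpy above the separated molecules at ωB97M-V/def2-TZVP//B3LYP-D3(BJ)/def2-SVP in the gas phase. What does it cost, in electronic energy, to bring each partner into its saddle-point shape? The electronic distortion energy of partner A at B3LYP-D3(BJ)/def2-SVP in the gas phase, 10.7 kcal/mol, is smaller than that of partner B, 26.6 kcal/mol. Against this cost stands an electronic interaction energy of -29.5 kcal/mol between the two distorted partners at the transition state at B3LYP-D3(BJ)/def2-SVP in the gas phase. Where does the step end? It closes with a reaction energy that comes to -6.4 kcal/mol in enthalpy between the separate, relaxed molecules of the two sides at ωB97M-V/def2-TZVP//B3LYP-D3(BJ)/def2-SVP in the gas phase.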